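`C/[C:4](=[CH:8]/[C:9](c1ccncc1)=[O:5])[O:2][SiH:7](C)C`

Which bonds change in this step between which atoms, and what does the calculation give for its barrier? As drawn, a dimethylsilyl group sits on O2 and a carbonyl oxygen, O5, sits on C9 in the reaction `C/[C:4](=[CH:8]/[C:9](c1ccncc1)=[O:5])[O:2][SiH:7](C)C>>C[C:4](/[CH:8]=[C:9](/c1ccncc1)[O:5][SiH:7](C)C)=[O:2]`. The step drawn here, read from left to right, is a 1,5-shift of a silyl group between the two oxygens of a silyl enol ether of a 1,3-dicarbonyl compound. The silicon atom Si7 carries one hydrogen and two methyl groups, and its one bond to oxygen runs to O2. O2 is bonded to C4, which also bears a methyl group and is joined by a double bond to C8. C8 carries one hydrogen and is joined by a single bond to C9. C9 bears O5 through a double bond and a pyridine ring, attached through the ring carbon opposite the ring nitrogen. The double bond C4-C8 is drawn with O2 and C9 on the same side, and three carbon atoms, C4, C8 and C9, link the two oxygens. At silicon two bonds change: O5-Si7 forms and O2-Si7 breaks. Along the chain between the oxygens, four bonds change their order: C9-C8 rises to a double bond, C4-O2 rises to a double bond, O5-C9 drops to a single bond and C8-C4 drops to a single bond. The hydrogen and the two methyl groups on Si7, the methyl group on C4, the hydrogen on C8 and the pyridine ring on C9 take part in none of these changes. New in the product `C[C:4](=[O:2])/[CH:8]=[C:9](\[O:5][SiH:7](C)C)c1ccncc1` are a methyl ketone at C4 and a silyl ether oxygen, O5, on C9, which now stands in a carbon-carbon double bond with C8 and still bears the pyridine ring. On geometries from B3LYP-D3(BJ)/def2-SVP throughout: electronic energies in the gas phase, with barriers from the reactant at its lowest located minimum. This step's barrier reads 8.0 kcal/mol at M06-2X/def2-TZVP and 6.7 kcal/mol at ωB97M-V/def2-TZVP, a move by -1.3 kcal/mol. Among the 96 steps of its class computed alike the median move is -1.3 kcal/mol; between -1.8 kcal/mol and -0.6 kcal/mol lie eight of ten: this step lies inside that span. For a next step of this class computed alike: add the class's median to the barrier at M06-2X/def2-TZVP and allow for 0.7 kcal/mol: in eight of ten or more of these steps the sum lay that near the barrier at ωB97M-V/def2-TZVP. For this step the sum is 6.7 kcal/mol and the barrier at ωB97M-V/def2-TZVP 6.7 kcal/mol: 0.0 kcal/mol apart, within the allowance; without the median added the miss is 1.3 kcal/mol; this step is one of the 96 steps counted.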